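Which bonds does this step make and lose, and where does it stand in its class, with what margin for a further step? In the nitrone `C/[N+:7]([O-:1])=[CH:4]/C1CC1`, a methyl group and O1 sit on N7, and C4 holds a cyclopropyl group and one hydrogen; in the alkyne `[CH:6]#[CH:2]`, C6 and C2 hold one hydrogen each. The product side is `C[N:7]1[O:1][CH:2]=[CH:6][C@H:4]1C1CC1`. As drawn, from left to right, this step is a 1,3-dipolar cycloaddition of a nitrone to an alkyne. On the left, N7 carries a positive formal charge and O1 a negative one, N7 is double-bonded to C4, and C6 and C2 share a triple bond. Two bonds form: C4-C6 and O1-C2. C4-N7 drops to a single bond, and C6-C2 drops to a double bond. The product has no formal charges and holds a five-membered ring of N7, O1, C2, C6 and C4. C4 is drawn there as a stereocentre, bearing the cyclopropyl group and one hydrogen. The energies are electronic, in the gas phase; each reaction energy is taken between the separate, relaxed molecules of the two sides; the two levels differ in how the energy is computed, not in the structures: the geometries are those of B3LYP-D3(BJ)/def2-SVP. For this step the calculation gives a reaction energy of -50.4 kcal/mol at B3LYP-D3(BJ)/def2-SVP and of -42.2 kcal/mol at B3LYP-D3(BJ)/def2-TZVP; the shift is +8.2 kcal/mol. In this class, with 416 steps counted, shifts run from +6.4 kcal/mol to +8.9 kcal/mol in eight cases of ten, with a median of +7.6 kcal/mol; this step is among those counted and lies inside that span. For a further step in this class, add 7.6 kcal/mol to the value at B3LYP-D3(BJ)/def2-SVP, and the result estimates that step's reaction energy at B3LYP-D3(BJ)/def2-TZVP, usually to within 1.3 kcal/mol, as far as that span reaches from the median; it is the shift's spread that the margin measures: how near either level comes to the true value is another matter. Worked on this step, -50.4 kcal/mol plus 7.6 kcal/mol makes -42.8 kcal/mol, against -42.2 kcal/mol at B3LYP-D3(BJ)/def2-TZVP, 0.6 kcal/mol away, inside the margin.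

How often such an estimate holds was counted on some computed cases of the class; for further cases it may hold less often.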